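The lactone ring, its allyl group and its benzylamino arm pass through this step untouched, and the ligands on the metal, apart from the alkene and the hydride, stay bonded to it. The step, from the rhodium hydride alkene complex to the rhodium alkyl complex, is drawn here: `[RhH:4]<-1(<-[C-]#[O+])(<-[CH2:2]=[CH:3]1C[C@@]1(CC=C)C(OC[C@H]1NCc1ccccc1)=O)(<-[C-]#[O+])<-[P](C(C)C)(C(C)C)C(C)C>>[Rh:4](<-[C-]#[O+])(<-[P](C(C)C)(C(C)C)C(C)C)([C@@H:3](C[C@@]1([C@@H](COC1=O)NCc1ccccc1)CC=C)[CH3:2])<-[C-]#[O+]`. Behind both energies and geometries stands OrbMol v2 (a neural network potential). An arrow in the drawing shows a ligand atom that lends electrons to the metal, and neighbouring carbons with arrows are held side-on as one unit. The drawing shows an insertion of an alkene into a rhodium-hydrogen bond that gives the branched alkyl. In the starting complex Rh4 carries triisopropylphosphine and two carbon monoxide ligands, and the remaining positions hold the hydride H4 and the terminal alkene C2-C3. The other alkene, in the allyl group, stays off the metal. By the drawing, C2-H4 forms, and Rh4-H4 and Rh4-C2 break. C3 keeps its bond to Rh4 and carries the chain that leads to the lactone ring, while C2 ends as a methyl group on C3.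

The drawing leaves the path itself open. How does the alkene come to face the hydride? How far has H4 gone from the metal toward C2 at the top of the barrier, and does the alkene still hold Rh4 through C2 and C3 there? What becomes of the bond between C2 and C3?

The alkene starts turned across the bond from Rh4 to H4 and must line up on the way. In the starting form Rh4-H4 is 1.56 Å, at the top of the barrier 1.62 Å. C2-H4 moves from 1.58 Å at the top of the barrier to 1.09 Å in the final form. Rh4-C2 is 2.25 Å at the top of the barrier, and Rh4-C3 stands at 2.15 Å at the top of the barrier. In the starting form C3-C2 is 1.39 Å, at the top of the barrier 1.43 Å, in the final form 1.53 Å. The angles complete the picture of the atoms Rh4, C3, C2 and H4 gathered around the moving hydrogen: at the top of the barrier the angle C3-Rh4-H4 comes to 77°, and the angle Rh4-H4-C2 is 90° at the top of the barrier.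

OrbMol v2 aims to copy ωB97M-V/def2-TZVPD, and a small network taught at that level on similar steps corrected the electronic energies. What does the passage cost, and where does it end? Barriers count from the first minimum, as gas-phase electronic energy. The way up from the starting form takes a barrier that comes to 16.2 kcal/mol. The path began from a single initial conformer. The end lies at -0.5 kcal/mol against the start, which counts as level. Zero-point energy is left out of the electronic energies, and a hydrogen moves in this step. One arrangement of the ligands was computed. The remaining steps of the cycle were not computed.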